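In `O=CC/[C:7]([CH2:2]C=O)=[O+:5]/[O-:8]>>O=CC/[C:7](=[CH:2]\C=O)[O:5][OH:8]` the bond to be made is H2-O8 and the bond to be broken is H2-C2. As drawn, from left to right, this step is a 1,4-shift of a hydrogen from the syn alkyl group of a carbonyl oxide to its end oxygen. The reactant, `O=CC[C:7]([CH2:2]C=O)=[O+:5][O-:8]`, is a carbonyl oxide: C7 carries a double bond to O5, which bears the formal positive charge, and O5 is bonded to O8, which bears the formal negative charge. Besides O5, C7 bears C2 and a second methylene group that ends in a formyl group. C2 is a methylene carbon holding H2, one further hydrogen and a formyl group of its own. C2-C7 rises to a double bond and C7-O5 drops to a single bond. The product, `O=C/[CH:2]=[C:7](\CC=O)[O:5][OH:8]`, has a new hydroperoxide group on C7, with the former H2 now on O8, and C2 now bears one hydrogen and its formyl group. Counted from the reactant at its lowest located minimum: electronic energies, gas phase, geometries from B3LYP-D3(BJ)/def2-SVP throughout. The barrier of this step: 10.1 kcal/mol at B3LYP/def2-SVP; 9.9 kcal/mol at B3LYP-D3(BJ)/def2-SVP; the move, -0.2 kcal/mol. In its class, 52 steps computed alike, the same change comes to +0.2 kcal/mol in the median and to between -0.6 kcal/mol and +1.9 kcal/mol in eight of ten: this step lies inside that span. In the median the class hardly moves, by +0.2 kcal/mol: what matters is the allowance; the barrier at B3LYP-D3(BJ)/def2-SVP of a next step computed alike is estimated by its barrier at B3LYP/def2-SVP with the class's median added, give or take 1.7 kcal/mol: the sum lay that near in eight of ten or more of the steps counted. Taken as it is, this step's barrier at B3LYP/def2-SVP misses the one at B3LYP-D3(BJ)/def2-SVP by 0.2 kcal/mol; the sum with the median, 10.3 kcal/mol, is 0.4 kcal/mol off, within the allowance; here the barrier at B3LYP/def2-SVP taken as it is lies nearer than the sum. This step is itself among the 52 steps counted.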